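`CC(C)C[n:5]1[n:4][n:2][c:7](C(F)(F)F)[n:3]1`

A: Start with the drawing. The ring has five atoms, four nitrogens and one carbon. An isobutyl group sits on N5, and a trifluoromethyl group sits on C7. The reaction as drawn is `CC(C)C[n:5]1[n:4][n:2][c:7](C(F)(F)F)[n:3]1>>CC(C)C[N-:5][N+:3]#[C:7]C(F)(F)F.[N:4]#[N:2]`.

B: What kind of step is that?

A: As drawn, from left to right, this step is a loss of dinitrogen from a 2,5-disubstituted tetrazole to a nitrile imine.

B: Which bonds go?

A: C7-N2 and N5-N4 break. N4 and N2 leave as dinitrogen, and N5, N3 and C7 stay joined as the nitrile imine.

B: What would one expect from the structures alone?

A: The forecaster reasoned that the delocalized ring would resist the loss of two of its bonds. The forecaster argued that the new pi bonds would form too late to repay that cost. The forecaster judged that the isobutyl group could spread no negative charge from N5, and that the trifluoromethyl group would give little help. The forecaster expected dinitrogen and the nitrile imine to repay the lost ring only in part, so the step should stay uphill in electronic energy.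

B: Now the numbers. How high is the barrier?

A: For the count, energies are given in electronic energy at ωB97M-V/def2-TZVP//B3LYP-D3(BJ)/def2-SVP in the gas phase, unless something else is named, and a barrier is counted from the reactant at its lowest located minimum. The calculation puts the saddle point at a barrier of 53.3 kcal/mol in electronic energy above the reactant at its lowest located minimum at ωB97M-V/def2-TZVP//B3LYP-D3(BJ)/def2-SVP in the gas phase. The blind forecast of 44.0 kcal/mol for the barrier in electronic energy above the reactant at its lowest located minimum at ωB97M-V/def2-TZVP//B3LYP-D3(BJ)/def2-SVP in the gas phase came out 9.3 kcal/mol too low.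

B: Does the path have a starting point of its own?

A: Yes: the calculation reports a barrier of 53.3 kcal/mol in electronic energy above the minimum at the reactant end of the path at ωB97M-V/def2-TZVP//B3LYP-D3(BJ)/def2-SVP in the gas phase.

B: And on the same geometries, with other functionals?

A: With the saddle point and the minima on both sides kept as optimised at B3LYP-D3(BJ)/def2-SVP, the barrier in electronic energy above the reactant at its lowest located minimum in the gas phase comes to 45.5 kcal/mol at B3LYP-D3(BJ)/def2-SVP, 52.5 kcal/mol at PBE0-D3(BJ)/def2-TZVP, 53.5 kcal/mol at ωB97X-D/def2-TZVP and 53.3 kcal/mol at ωB97M-V/def2-TZVP.

B: Against the geometry's own level?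

A: Going from B3LYP-D3(BJ)/def2-SVP to PBE0-D3(BJ)/def2-TZVP//B3LYP-D3(BJ)/def2-SVP, in electronic energy in the gas phase, raises the barrier, counted from the reactant at its lowest located minimum, by 6.9 kcal/mol. Next, going from B3LYP-D3(BJ)/def2-SVP to ωB97X-D/def2-TZVP//B3LYP-D3(BJ)/def2-SVP, in electronic energy in the gas phase, raises the barrier, counted from the reactant at its lowest located minimum, by 8.0 kcal/mol.

B: And the continuum models?

A: Going from the gas phase to a conductor-like polarizable continuum model of toluene at B3LYP-D3(BJ)/def2-SVP, in electronic energy, raises the barrier, counted from the reactant at its lowest located minimum, by 2.1 kcal/mol, and going from the gas phase to the SMD (solvation model based on density) continuum model of toluene at B3LYP-D3(BJ)/def2-SVP, in electronic energy, raises the barrier, counted from the reactant at its lowest located minimum, by 2.8 kcal/mol. Then, going from the gas phase to a conductor-like polarizable continuum model of acetonitrile at B3LYP-D3(BJ)/def2-SVP, in electronic energy, raises the barrier, counted from the reactant at its lowest located minimum, by 3.7 kcal/mol, and going from the gas phase to the SMD (solvation model based on density) continuum model of acetonitrile at B3LYP-D3(BJ)/def2-SVP, in electronic energy, raises the barrier, counted from the reactant at its lowest located minimum, by 4.9 kcal/mol.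

B: Where does the step lead?

A: The step ends with a reaction energy in electronic energy between the minima at the two ends of the path at ωB97M-V/def2-TZVP//B3LYP-D3(BJ)/def2-SVP in the gas phase that comes to 26.2 kcal/mol. The calculation also has a reaction energy in electronic energy between the minima at the two ends of the path at B3LYP-D3(BJ)/def2-SVP in the gas phase that comes to 25.0 kcal/mol. It further gives a reaction energy in electronic energy between the separate, relaxed molecules of the two sides at ωB97M-V/def2-TZVP//B3LYP-D3(BJ)/def2-SVP in the gas phase that comes to 27.3 kcal/mol. The blind forecast of 20.0 kcal/mol for the reaction energy in electronic energy between the separate, relaxed molecules of the two sides at ωB97M-V/def2-TZVP//B3LYP-D3(BJ)/def2-SVP in the gas phase came out 7.3 kcal/mol too low.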